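The groups at the reacting atoms can be read from the reaction as drawn: `Fc1ccc([C:1]#[N+:6][CH2-:3])cc1.c1cc(C[C:2]#[CH:9])co1>>Fc1ccc([C:1]2=[N:6][CH2:3][CH:9]=[C:2]2Cc2ccoc2)cc1`. The step drawn here, read from left to right, is a 1,3-dipolar cycloaddition of a nitrile ylide to an alkyne. In the ylide `Fc1ccc([C:1]#[N+:6][CH2-:3])cc1`, C1 carries a para-fluorophenyl group and is triply bonded to N6, which bears the formal positive charge. N6 is singly bonded to C3, a methylene end that bears the formal negative charge and two hydrogens. The alkyne `c1cc(C[C:2]#[CH:9])co1` is terminal: C9 bears one hydrogen, and C2 bears a methylene group that links the triple bond to a beta carbon of a furan ring. Two bonds form between the partners: C1-C2, which joins the aryl-bearing carbon of the ylide to the substituted alkyne carbon, and C3-C9, which joins the methylene end to the terminal alkyne carbon. The C2-C9 triple bond is drawn as a double bond in the product, and the carbon-nitrogen triple bond of the ylide is drawn as a double bond as well. What is new in `Fc1ccc([C:1]2=[N:6][CH2:3][CH:9]=[C:2]2Cc2ccoc2)cc1` is a neutral five-membered ring containing one nitrogen. In that ring, C1 bears the para-fluorophenyl group and the double bond to N6, C2 bears the furan-carrying methylene group, C9 bears its hydrogen, and C3 is a ring methylene between N6 and C9. Counted from the separated molecules: electronic energies, gas phase, geometries from B3LYP-D3(BJ)/def2-SVP throughout. 3.7 kcal/mol at B3LYP-D3(BJ)/def2-SVP, 7.2 kcal/mol at ωB97M-V/def2-TZVP: this step's barrier moves by +3.5 kcal/mol between the two. Over 143 steps of the class, computed alike, that change has a median of +2.8 kcal/mol; its middle eight tenths run from +2.2 kcal/mol to +3.5 kcal/mol: this step lies at the upper edge of that span. What carries over to a next step computed alike is the barrier at B3LYP-D3(BJ)/def2-SVP plus the class's median, with an allowance of 0.7 kcal/mol, as an estimate of the barrier at ωB97M-V/def2-TZVP: in the class itself that held for eight of ten or more of the steps. Taken as it is, this step's barrier at B3LYP-D3(BJ)/def2-SVP misses the one at ωB97M-V/def2-TZVP by 3.5 kcal/mol; once the median is added the distance is 0.7 kcal/mol (the sum: 6.5 kcal/mol): within the allowance. This step does not belong to the 143 steps counted.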